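`C[SiH:9](C)[O:6]/[CH:5]=[CH:8]\[CH:7]=[N:3]\C1CC1>>C[SiH:9](C)[N:3](C1CC1)/[CH:7]=[CH:8]\[CH:5]=[O:6]`

`CCC/[N:3]=[CH:7]/[CH:8]=[CH:5]\[O:6][SiH:9](C)C>>CCC[N:3](/[CH:7]=[CH:8]\[CH:5]=[O:6])[SiH:9](C)C`

As drawn, from left to right, either reaction is a 1,5-shift of a silyl group from oxygen to nitrogen.

Same in both: the reacting frame. Each reactant is an open chain of five atoms, running O6, C5, C8, C7, N3, and a dimethylsilyl group sits on O6, with Si9 bearing two methyl groups and a hydrogen. As drawn, C5 and C8 share a double bond, C8 and C7 a single bond, and C7 and N3 a double bond, so each reactant is a silyl enol ether and an imine in one molecule. The bond changes are common to the two reactions: N3-Si9 forms and O6-Si9 breaks. Along the chain, C7-C8 rises to a double bond, C5-O6 rises to a double bond, N3-C7 drops to a single bond and C8-C5 drops to a single bond.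

The one group that changes is the substituent on N3, so it sits directly on an atom that gains a bond. In the cyclopropyl member it is a three-membered carbon ring, joined through one ring carbon. In the propyl member it is an unbranched chain of three carbons, joined through its end carbon. Each product is an enamine and an aldehyde in one molecule: N3 carries Si9, C7 and its own group, and C5 is the aldehyde carbon.

The energies in both media rest on the geometries optimised in the gas phase; the numbers compared are electronic energies at B3LYP-D3(BJ)/def2-SVP; both members' barriers are counted from the reactant at its lowest located minimum; no lower barrier is named where the two lie within 1.0 kcal/mol. The cyclopropyl member's barrier stands at 6.0 kcal/mol and the propyl member's at 3.8 kcal/mol in the gas phase: the two lie 2.2 kcal/mol apart, and the propyl member has the lower barrier. The barriers in a conductor-like polarizable continuum model of toluene are 6.7 kcal/mol for the cyclopropyl member and 3.0 kcal/mol for the propyl member: the propyl member has the lower barrier, by 3.7 kcal/mol. Set against the gas phase, the conductor-like model of toluene moves the cyclopropyl member's barrier by +0.7 kcal/mol and the propyl member's by -0.8 kcal/mol; the gap between the two, counted as the propyl member's barrier less the cyclopropyl member's, changes from -2.2 kcal/mol to -3.7 kcal/mol, by 1.5 kcal/mol. Among 64 counted pairs that 57 reactions of the class form, a barrier's move has a median size of 0.6 kcal/mol, a gap's move one of 0.8 kcal/mol, and eight of ten gaps move by no more than 1.3 kcal/mol; of the 38 pairs whose gap is called in the gas phase, the order in the conductor-like model of toluene is the same in 32, the reverse in none and too close to call in 6; the class's count takes in this pair too. Where a further pair of the class comes in, take the gap in the gas phase as the estimate of the gap in the conductor-like model of toluene, usually to within 1.3 kcal/mol; a barrier's own median move, 0.6 kcal/mol, does not exceed a gap's 0.8 kcal/mol; the 1.3 kcal/mol comes from the spread of the gaps' moves and says nothing of the error of the continuum model. Here the gap moves by 1.5 kcal/mol, which is beyond the allowance of 1.3 kcal/mol; and the order stands: the lower barrier is the propyl member's in the gas phase and in the conductor-like model of toluene.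

How often such an estimate holds was counted on some computed cases of the class; for further cases it may hold less often.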